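As drawn, `COC(=O)[CH:7]=[N+:1]=[N-:9].C[C:3](C)=[N:2]C(F)(F)F>>COC(=O)[C@@H:7]1[N:1]=[N:9][N:2](C(F)(F)F)[C:3]1(C)C` places a methyl ester group and one hydrogen on C7, two methyl groups on C3, and a trifluoromethyl group on N2.

The step drawn here, read from left to right, is a 1,3-dipolar cycloaddition of a diazo compound to an imine.

The diazo compound `COC(=O)[CH:7]=[N+:1]=[N-:9]` has a chain of three atoms, C7, N1 and N9, and the ester group is attached to its carbon end through the carbonyl carbon. C7 is double-bonded to N1, N1 bears a formal positive charge, and the terminal atom N9 bears a formal negative charge. The imine `C[C:3](C)=[N:2]C(F)(F)F` has its double bond between C3 and N2, and the carbon of its trifluoromethyl group is attached directly to N2.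

Two bonds form in this step. The new bond C7-C3 joins the carbon end of the diazo compound to the imine carbon, and the new bond N9-N2 joins the terminal nitrogen of the diazo compound to the imine nitrogen. C7-N1 drops to a single bond, and C3-N2 drops to a single bond. The product `COC(=O)[C@@H:7]1[N:1]=[N:9][N:2](C(F)(F)F)[C:3]1(C)C` is a five-membered ring made up of C7, N1, N9, N2 and C3, and N1 and N9 carry no formal charge there. In this ring, C7 bears four different groups: the hydrogen, the ester group, N1 and C3. The product is drawn with one configuration at that centre.

No structure was relaxed in a solvent model: each such model acts on the gas-phase geometries as they are; barriers are told in electronic energy, at B3LYP-D3(BJ)/def2-SVP; barriers are heights above the separated molecules.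

This step's barrier is 18.4 kcal/mol in a conductor-like polarizable continuum model of acetonitrile and 17.4 kcal/mol in the SMD (solvation model based on density) continuum model of acetonitrile, a shift of -1.0 kcal/mol with the change of model.

With 65 steps of this class counted, the shifts centre on a median of -0.9 kcal/mol, with eight of ten inside -1.5 kcal/mol to -0.4 kcal/mol; this step, itself counted, lies within that span.

As for a further step of this class, its barrier in the conductor-like model of acetonitrile less 0.9 kcal/mol stands for the one in the SMD model of acetonitrile; the margin on that is 0.6 kcal/mol, the farthest that the span runs from its median; the margin tells how well the one model's barrier can stand in for the other's, nothing on either model's accuracy; more than half of the median shift is margin here (0.6 kcal/mol of 0.9 kcal/mol): the direction carries to a further step, the size much less so.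

Carried out on this step, the rule gives 18.4 kcal/mol less 0.9 kcal/mol, that is 17.5 kcal/mol; in the SMD model of acetonitrile the calculation finds 17.4 kcal/mol, and that leaves 0.1 kcal/mol, inside the margin; the barrier in the conductor-like model of acetonitrile, left as it is, lies 1.0 kcal/mol from the value computed in the SMD model of acetonitrile.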